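Frontier orbital energies are my starting point for this reaction: `CC[S-:4].CC(C)(C)[S:9][S:8]C>>CC[S:4][S:9]C(C)(C)C.C[S-:8]`. Two molecules meet on the left, and partner A is `CC[S-:4]`, which bears S4, and partner B is `C[S:8][S:9]C(C)(C)C`, which bears S8 and S9. For partner A the calculation has the HOMO of partner A at -5.0 eV at B3LYP-D3(BJ)/ma-def2-SVP (with p functions on hydrogen) and the LUMO of partner A at 0.6 eV at B3LYP-D3(BJ)/ma-def2-SVP (with p functions on hydrogen). Partner B comes with the HOMO of partner B at -6.6 eV at B3LYP-D3(BJ)/ma-def2-SVP (with p functions on hydrogen) and the LUMO of partner B at -0.8 eV at B3LYP-D3(BJ)/ma-def2-SVP (with p functions on hydrogen). Which filled orbital faces which empty one? Pairing them across the two partners, the gap from the HOMO of partner A to the LUMO of partner B at B3LYP-D3(BJ)/ma-def2-SVP (with p functions on hydrogen), 4.2 eV, is smaller than the gap from the HOMO of partner B to the LUMO of partner A at B3LYP-D3(BJ)/ma-def2-SVP (with p functions on hydrogen), 7.2 eV.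

The step drawn here, read from left to right, is a thiol-disulfide exchange, in which a thiolate attacks one sulfur of a disulfide and the other sulfur leaves as a thiolate. This calculation treats one thiolate anion and one disulfide in a continuum model of the solvent, with no explicit solvent molecule and with no thiol or added base.

Now the drawing itself. Partner A carries its negative charge on S4, and an ethyl group sits on that sulfur. In partner B, S8 and S9 are joined to each other; S9 carries a tert-butyl group and S8 a methyl group. One bond forms, S4-S9, and one breaks, S9-S8. The new bond therefore goes to the sulfur with the tert-butyl group, and the sulfur with the methyl group leaves with the charge.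

How long are these two bonds at the transition state, and how do the three sulfurs line up? The two ends of the path give the yardstick, with S9-S8 measuring 2.08 Å at the reactant end of the path and S4-S9 measuring 2.09 Å at the product end of the path. Between those ends stands the transition state, with lengths of 2.54 Å for S4-S9 and 2.51 Å for S9-S8 at the transition state and an angle S4-S9-S8 of 162° at the transition state.

Lengths are one measure, and bond orders are another. The bond orders are of Wiberg's kind, in the IAO basis and the charges are IAO charges, at B3LYP-D3(BJ)/ma-def2-SVP (with p functions on hydrogen). How far has each bond travelled? The saddle point carries S4-S9 with a bond order of 0.47 at the transition state and S9-S8 with a bond order of 0.50. Put as progress, S4-S9 has made 47% of its change in bond order, and S9-S8 has made 51% of its change in bond order. On average the two forming and breaking bonds stand at 49% of their change in bond order, and the structure has a synchronicity of 0.96 at the transition state. As for its place on the path, the transition state is central.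

Where is the negative charge meanwhile? The attacking sulfur shows S4 with a charge of -0.92 e at the reactant end of the path and S4 with a charge of -0.45 e at the transition state. The leaving sulfur shows S8 with a charge of 0.00 e at the reactant end of the path and S8 with a charge of -0.41 e at the transition state. S9, between them, shows S9 with a charge of -0.05 e at the reactant end of the path and S9 with a charge of -0.07 e at the transition state.

What does all this cost? Unless something else is named, an energy here is an electronic energy at ωB97M-V/def2-TZVP on geometries from B3LYP-D3(BJ)/ma-def2-SVP (with p functions on hydrogen) in a conductor-like polarizable continuum model of water and a barrier is counted from the complex of the two partners; the geometries were optimised in that medium too. The calculation gives the step a barrier of 19.4 kcal/mol above the complex of the two partners, in electronic energy at ωB97M-V/def2-TZVP//B3LYP-D3(BJ)/ma-def2-SVP (with p functions on hydrogen) in a conductor-like polarizable continuum model of water. And where does the step end? Its last figure is a reaction energy of 0.7 kcal/mol between the minima at the two ends of the path, in electronic energy at ωB97M-V/def2-TZVP//B3LYP-D3(BJ)/ma-def2-SVP (with p functions on hydrogen) in a conductor-like polarizable continuum model of water.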